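`C[CH2:8][C:2](C)(N)[CH:9]=O`

C2 bears no hydrogen: its four neighbours are a methyl group, an amino group, the formyl carbon C9 and the methylene carbon C8, which in turn carries a methyl group and the hydrogen H8. The step as drawn is `C[CH2:8][C:2](C)(N)[CH:9]=O>>C/[CH:8]=[C:2](/C)N.O=[CH2:9]`. A class here gathers steps in which the same bonds change; in this step a carbon-hydrogen bond forms, a carbon-carbon bond breaks, a carbon-hydrogen bond breaks and a carbon-carbon single bond becomes a double bond; its fellow members are steps that start from one molecule, from two public data sets, recomputed here. In the steps of one class the same bonds change and the same ones share an atom; the members have at most 10 non-hydrogen atoms.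

What is the starting molecule? It is one open-chain aldehyde, and the amino group and the formyl group stand on the same carbon, C2.

Which bonds change? The hydrogen H8 passes from C8 to C9: C8-H8 breaks and C9-H8 forms. C2-C9 breaks, and the formyl carbon parts from C2. C2-C8 rises to a double bond.

What shape do the reacting atoms take at the saddle point? There C2, C8, H8 and C9 form a ring of four atoms.

What comes out? Two molecules do. One is an enamine, whose new double bond C2-C8 has the amino and methyl groups on C2, and a methyl group and one hydrogen on C8. The other is formaldehyde, whose carbon C9 now bears the former H8 beside its own hydrogen and its oxygen.

Electronic energies in the gas phase, barriers from the minimum at the reactant end of the path; both levels on geometries from B3LYP-D3(BJ)/def2-SVP.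

From B3LYP/def2-SVP to B3LYP-D3(BJ)/def2-SVP this step's barrier goes from 72.2 kcal/mol to 72.6 kcal/mol: by +0.4 kcal/mol. Among the 309 steps of its class computed alike the median move is -0.2 kcal/mol; between -0.6 kcal/mol and +0.3 kcal/mol lie eight of ten: this step lies over the upper end of that span. From B3LYP/def2-SVP to B3LYP-D3(BJ)/def2-SVP the class hardly moves in the median, by -0.2 kcal/mol; a next step of this class computed alike is best given the allowance: 0.5 kcal/mol around its barrier at B3LYP/def2-SVP with the median added, which held for eight of ten or more of the counted steps. This step's own barriers, 72.2 kcal/mol at B3LYP/def2-SVP and 72.6 kcal/mol at B3LYP-D3(BJ)/def2-SVP, differ by 0.4 kcal/mol; the sum with the median, 72.0 kcal/mol, is 0.6 kcal/mol off, outside the allowance; for this one step adding the median widens the miss. This step is itself among the 309 steps counted.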